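The ring to watch has five atoms at the saddle point, and the structures have to be in view before anything is said about it: `C/[N+:1]([O-:9])=[CH:4]/c1ccccc1Cl.FC(F)C[C:6]#[CH:5]>>C[N:1]1[O:9][C:6](CC(F)F)=[CH:5][C@@H:4]1c1ccccc1Cl`. The step drawn here, read from left to right, is a 1,3-dipolar cycloaddition of a nitrone to an alkyne.

What can be read from the drawing alone? C4 carries the ortho-chlorophenyl ring and stands double-bonded to N1, which bears the methyl group and O9. C5 is the alkyne carbon with a hydrogen on it, and C6 is the alkyne carbon that bears the difluoroethyl chain. On the right, C4-C5 forms and O9-C6 forms, so two new bonds close the ring of the product. C4-N1 drops to a single bond, and C5-C6, triple on the left, is double on the right.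

The drawing gives no energy, so a sceptic asks two things. How high is the barrier to this saddle point? And does the step have one value for that barrier, or one for each level of theory? The saddle point and the minima on both sides were optimised at B3LYP-D3(BJ)/def2-SVP, and each other level here is a single point on those geometries. Here the level is B3LYP-D3(BJ)/def2-SVP in the gas phase, energies are told in electronic energy and a barrier is measured from the separated molecules, save where something else is named.

Start at the level of the optimisation. The calculation gives a barrier of 6.5 kcal/mol at B3LYP-D3(BJ)/def2-SVP in the gas phase, in electronic energy, above the separated molecules. The step also comes with a reaction energy of -47.4 kcal/mol at B3LYP-D3(BJ)/def2-SVP in the gas phase, in electronic energy, between the separate, relaxed molecules of the two sides.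

Is that barrier tied to the basis set? The next level keeps the functional of the first and changes its basis set, so that question can be put directly. This single point yields a barrier of 12.8 kcal/mol at B3LYP-D3(BJ)/def2-TZVP//B3LYP-D3(BJ)/def2-SVP in the gas phase, in electronic energy, above the separated molecules. Set against B3LYP-D3(BJ)/def2-SVP, B3LYP-D3(BJ)/def2-TZVP//B3LYP-D3(BJ)/def2-SVP raises the barrier, counted from the separated molecules, by 6.3 kcal/mol; both barriers are in electronic energy in the gas phase. For the two sides of the step, the same level has a reaction energy of -40.2 kcal/mol at B3LYP-D3(BJ)/def2-TZVP//B3LYP-D3(BJ)/def2-SVP in the gas phase, in electronic energy, between the separate, relaxed molecules of the two sides.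

One question remains open: what happens to these numbers when the basis set stays and the functional changes? The third level makes exactly that change. Here the step has a barrier of 14.9 kcal/mol at ωB97X-D/def2-TZVP//B3LYP-D3(BJ)/def2-SVP in the gas phase, in electronic energy, above the separated molecules. Set against B3LYP-D3(BJ)/def2-SVP, ωB97X-D/def2-TZVP//B3LYP-D3(BJ)/def2-SVP raises the barrier, counted from the separated molecules, by 8.4 kcal/mol; both barriers are in electronic energy in the gas phase. The two sides are then separated by a reaction energy of -47.6 kcal/mol at ωB97X-D/def2-TZVP//B3LYP-D3(BJ)/def2-SVP in the gas phase, in electronic energy, between the separate, relaxed molecules of the two sides.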